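The fluoro member: `O=[C:1]1[CH2:8][CH2:7][C@H:2]1F>>O=[C:1]=[CH:2]F.[CH2:8]=[CH2:7]`. The isopropoxy member: `CC(C)O[C@@H:2]1[CH2:7][CH2:8][C:1]1=O>>CC(C)O[CH:2]=[C:1]=O.[CH2:7]=[CH2:8]`. Taken from left to right as drawn, the one reaction is a [2+2] cycloreversion of a cyclobutanone to a ketene and an alkene and so is the other.

The one change between the two structures is the group on C2: a fluorine atom in the fluoro member, an isopropoxy group joined through its oxygen in the isopropoxy member. The left-hand side of each reaction is one molecule, a ketone with a four-membered ring. The right-hand side is two molecules: a ketene, `O=[C:1]=[CH:2]F` in the fluoro member and `CC(C)O[CH:2]=[C:1]=O` in the isopropoxy member, and ethene, `[CH2:8]=[CH2:7]`. In both members the ring bonds C2-C7 and C8-C1 are gone. C1-C2 rises to a double bond in the ketene, and C7-C8 rises to a double bond in ethene. The changed group sits directly on C2, an atom whose bonds change. On the left-hand side C2 is a ring carbon joined to C1 and C7; on the right-hand side it is the end carbon of the ketene, doubly bonded to C1.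

Structures are not part of the comparison: reactants and products are those of B3LYP-D3(BJ)/def2-SVP, and so are the harmonic frequencies; either member's reaction energy is a difference between the separate, relaxed molecules of the two sides: right-hand side less left-hand side; reaction energies are ranked with their signs, the more negative being the lower, and not ranked at 1.0 kcal/mol or less apart; only the kind of energy changes; level and medium stay B3LYP-D3(BJ)/def2-SVP and the gas phase; free energy is meant at 298.15 K, with each molecule as an ideal gas at 1 atm; both reactions split one molecule into two; the entropy gained with the new free motion enters only the free energy, with a minus sign. The fluoro member has a reaction energy of 43.5 kcal/mol in electronic energy, the isopropoxy member one of 39.5 kcal/mol: a difference of 4.0 kcal/mol, and the isopropoxy member lies lower. In free energy, 27.6 kcal/mol is computed as the reaction energy of the fluoro member, 23.2 kcal/mol as that of the isopropoxy member, so that the isopropoxy member lies 4.4 kcal/mol lower. Run the isopropoxy member's reaction forwards and the fluoro member's backwards, on paper: the energy of that exchange is the isopropoxy member's reaction energy less the fluoro member's. As the kind of energy changes, the fluoro member's reaction energy shifts by -15.9 kcal/mol, the isopropoxy member's by -16.3 kcal/mol; that takes the difference from -4.0 kcal/mol to -4.4 kcal/mol: a change of 0.4 kcal/mol. In this class, where 49 pairs of 48 reactions are counted, this change of the kind of energy shifts a reaction energy by 16.2 kcal/mol and the difference within a pair by 0.4 kcal/mol, median sizes; in eight pairs out of ten the difference changes by at most 0.7 kcal/mol; for the 38 pairs that can be ranked in electronic energy, the ranking in free energy is the same in 38, reversed in none and too close to call in none; this pair was itself counted. If a further pair from the class is to be judged, no correction is applied: the difference in electronic energy is taken over in free energy, and eight times out of ten that misses by 0.7 kcal/mol or less; the lower member stays the lower in 38 of 38 pairs that can be ranked; for a single reaction energy the median shift is 16.2 kcal/mol, two times the difference's 0.4 kcal/mol or more; the 0.7 kcal/mol reflects how the differences scatter, not how accurate the harmonic treatment is. This pair's own difference changes by 0.4 kcal/mol between the two settings, within the rule's 0.7 kcal/mol; and the isopropoxy member keeps the lower reaction energy from electronic energy to free energy.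

How often such an estimate holds was counted on some computed cases of the class; for further cases it may hold less often.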